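Notes to self on what "the barrier" of this cycloaddition means. Start from the drawings. The diene `C[C:5]1=[CH:9]C[CH:2]=[CH:6]1` is a five-membered ring with a methyl group on C5; its reacting ends are C9, next to the methylated carbon, and C2, at the other side. The partner `O=C[C:3](F)=[CH2:7]` carries both a fluorine and an aldehyde group on C3, while C7 is a plain methylene end. Two bonds form, C9-C3 and C2-C7. C9-C5, C6-C2 and C3-C7 each drop to a single bond. C5-C6 rises to a double bond. The product `C[C:5]1=[CH:6][C@@H:2]2C[C@H:9]1[C@:3](F)(C=O)[CH2:7]2` is bicyclic, and C3 ends up with four carbon or fluorine neighbours. The reacting atoms form a ring of six at the transition state, endo, with the aldehyde carbonyl s-cis to the reacting C3-C7 double bond.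

From the structures alone, the forecaster reasoned that the aldehyde group should pull electron density out of the alkene and that the methyl group should enrich the diene a bit. The forecaster expected this pairing to keep the climb small, with the quaternary centre growing at C3 expected to add something on top. For the reaction energy, the forecaster argued that trading two pi bonds for two sigma bonds should release a lot of energy, and that the bicyclic skeleton would take a little of it back.

Convention before any number: unless something else is named, an energy here is an electronic energy at ωB97M-V/def2-TZVP on geometries from B3LYP-D3(BJ)/def2-SVP in the gas phase, and a barrier is counted from the separated molecules. For this saddle point I get a 12.4 kcal/mol barrier in electronic energy above the separated molecules at ωB97M-V/def2-TZVP//B3LYP-D3(BJ)/def2-SVP in the gas phase. On the climb, the blind forecast of 13.5 kcal/mol for the barrier in electronic energy above the separated molecules at ωB97M-V/def2-TZVP//B3LYP-D3(BJ)/def2-SVP in the gas phase lies 1.1 kcal/mol over the calculated value and counts as a hit. Across to the product, the calculation finds a reaction energy of -33.2 kcal/mol in electronic energy between the separate, relaxed molecules of the two sides at ωB97M-V/def2-TZVP//B3LYP-D3(BJ)/def2-SVP in the gas phase. The blind forecast of -34.0 kcal/mol for the reaction energy in electronic energy between the separate, relaxed molecules of the two sides at ωB97M-V/def2-TZVP//B3LYP-D3(BJ)/def2-SVP in the gas phase lies 0.8 kcal/mol under the calculated value and counts as a hit.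

Now the same saddle point quoted at other levels: with the saddle point and the minima on both sides kept as optimised at B3LYP-D3(BJ)/def2-SVP, the barrier in electronic energy above the separated molecules in the gas phase comes to 4.5 kcal/mol at B3LYP-D3(BJ)/def2-SVP, 3.8 kcal/mol at B3LYP-D3(BJ)/6-31G(d), 7.3 kcal/mol at M06-2X/6-31G(d), 11.1 kcal/mol at ωB97X-D/6-311+G(d,p) and 12.4 kcal/mol at ωB97M-V/def2-TZVP. Shifts next, each against the geometry's own level. Set against B3LYP-D3(BJ)/def2-SVP, B3LYP-D3(BJ)/6-31G(d)//B3LYP-D3(BJ)/def2-SVP moves the barrier, counted from the separated molecules, by 0.7 kcal/mol, which counts as about the same, both in electronic energy in the gas phase. Set against B3LYP-D3(BJ)/def2-SVP, M06-2X/6-31G(d)//B3LYP-D3(BJ)/def2-SVP raises the barrier, counted from the separated molecules, by 2.8 kcal/mol, both in electronic energy in the gas phase. Set against B3LYP-D3(BJ)/def2-SVP, ωB97X-D/6-311+G(d,p)//B3LYP-D3(BJ)/def2-SVP raises the barrier, counted from the separated molecules, by 6.6 kcal/mol, both in electronic energy in the gas phase.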